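Which groups sit at the reacting atoms of `O=Cc1ccc([C:8]#[N+:1][S-:3])cc1.Cl[C:6]#[CH:2]>>O=Cc1ccc(-[c:8]2[n:1][s:3][cH:2][c:6]2Cl)cc1`?

As drawn, from left to right, this step is a 1,3-dipolar cycloaddition of a nitrile sulfide to an alkyne.

What is the molecule on the left? It is the nitrile sulfide. Its C8 bears a benzene ring with a formyl group in the para position. N1 carries a formal positive charge and S3 a formal negative charge, and S3 bears no further group.

What is its partner? It is a two-carbon alkyne, with chlorine on C6 and hydrogen on C2.

What stands on the right? There is one molecule, with no formal charge on N1 or S3. It contains a five-membered ring made of C8, N1, S3, C2 and C6: one nitrogen, one sulfur and three carbons.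

Which bonds are new? Two bonds form. C8-C6 joins the carbon bearing the benzene ring to the carbon bearing chlorine, and S3-C2 joins sulfur to the carbon bearing hydrogen.

Which bonds are gone? The drawing shows no bond between labelled atoms lost outright. C8-N1 and C6-C2, each a triple bond on the left, are ring bonds on the right.

Throughout this class two molecules become one; the two reaction energies told here are taken between the separate, relaxed molecules of the two sides, as the product side's energy less the reactant side's; energies, geometries and harmonic frequencies alike come from B3LYP-D3(BJ)/def2-SVP, gas phase.

This step has an electronic reaction energy of -84.2 kcal/mol; with zero-point energy it stands at -80.4 kcal/mol: a correction of +3.8 kcal/mol.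

Zero-point energy is what vibrations hold even at absolute zero; where two molecules join, part of their translation and rotation turns into new vibrations, which add to the product side's zero-point energy.

Class aside, over 22,029 computed steps in which two molecules become one, none larger than 28 non-hydrogen atoms, around a median of +4.5 kcal/mol, four in five of the corrections lie from +3.4 kcal/mol to +5.6 kcal/mol; where no class is known, add 4.5 kcal/mol to the electronic reaction energy and keep a margin of 1.1 kcal/mol. That margin comes from the classes counted, most of them cycloadditions, and holds less often outside them.

For the 396 steps counted in this class alone the correction has a median of +4.1 kcal/mol and spans +3.6 kcal/mol to +4.8 kcal/mol in four cases of five; the step told here stands inside that range.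

With the class known, add 4.1 kcal/mol to a further step's electronic reaction energy to get the one with zero-point energy, with a margin of 0.7 kcal/mol (how far that range reaches from its median); both margins are on the correction between the two kinds of energy, neither on the level's own error.

On this step, by the count of molecules alone, -84.2 kcal/mol plus 4.5 kcal/mol gives -79.7 kcal/mol, 0.7 kcal/mol from the computed -80.4 kcal/mol: inside the count's margin of 1.1 kcal/mol.

The class's rule, worked likewise: -84.2 kcal/mol plus 4.1 kcal/mol gives -80.1 kcal/mol, 0.3 kcal/mol from the computed -80.4 kcal/mol, inside the class's margin of 0.7 kcal/mol; of the two the class's rule lands nearer.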